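Start with what you can read off the drawing: `CS/[CH:3]=[CH:4]/[C:8](C)=[CH2:1].CCOC(=O)[C:2]#[CH:7]>>CCOC(=O)[C:2]1=[CH:7][CH2:1][C:8](C)=[CH:4][C@H:3]1SC`. What sits at the two ends of the diene? C3 carries a methylthio group and one hydrogen, while C1 is a methylene end. Next to C1, C8 carries a methyl group, and next to C3, C4 carries only a hydrogen. And on the alkyne? You find the ethyl ester group on C2 and a hydrogen on C7. The step drawn here, read from left to right, is a Diels-Alder reaction with an alkyne as the dienophile. Turning an acyl group about its bond to the alkyne carbon can give more than one saddle point, and only one of them is given here, so its barrier is not shown to be the lowest; in a check of twelve reactions of ester and ketone alkynes (b3lyp-d3bj with def2-svp, three starts each, one group turned) two or three were found, the next about as high as the lowest on ten. Now, which bonds change? Two bonds form: C1-C7 joins the methylene end to the alkyne carbon with the hydrogen, and C3-C2 joins the carbon with the sulfur to the carbon with the ester group. C1-C8 and C4-C3 each drop to a single bond, and C8-C4 rises to a double bond. C7-C2, triple in the alkyne, drops to a double bond. What is new in the product? You have a six-membered carbon ring, in which C3 is a stereocentre bearing the methylthio group and a hydrogen, C2 bears the ester group, C7 a hydrogen, and C1 two hydrogens. Both barriers are electronic energies in the gas phase, counted from the separated molecules, on geometries from B3LYP-D3(BJ)/def2-SVP. -11.1 kcal/mol: by so much this step's barrier moves from B3LYP/def2-SVP, 16.6 kcal/mol, to B3LYP-D3(BJ)/def2-SVP, 5.5 kcal/mol. Of its class 377 steps are computed alike: for them that move has a median of -9.7 kcal/mol, and eight of ten lie between -11.3 kcal/mol and -8.0 kcal/mol: this step lies inside that span. The class's median added to the barrier at B3LYP/def2-SVP estimates the barrier at B3LYP-D3(BJ)/def2-SVP for a next step computed alike, 1.7 kcal/mol being the allowance: for eight of ten or more of the counted steps the allowance was enough. Left as they are, this step's two barriers are 11.1 kcal/mol apart; adding the median gives 6.9 kcal/mol and leaves 1.4 kcal/mol: within the allowance. The 377 steps counted include this step. On the same geometries the more reliable ωB97M-V/def2-TZVP gives this step a barrier of 14.5 kcal/mol.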